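In `C[B:4](C)[C@@H:6]1[CH:3]=[CH:9][CH:5]=[C:2]1c1cccc(F)c1>>C[B:4](C)[C@H:3]1[CH:6]=[C:2](c2cccc(F)c2)[CH:5]=[CH:9]1`, B4-C3 has to be made and B4-C6 has to be broken.

As drawn, from left to right, this step is a [1,5]-sigmatropic shift of a boryl group around a cyclopentadiene ring.

What is the reactant? The molecule `C[B:4](C)[C@@H:6]1[CH:3]=[CH:9][CH:5]=[C:2]1c1cccc(F)c1` has a five-membered carbon ring of C6, C3, C9, C5 and C2, with two double bonds: one between C3 and C9, the other between C5 and C2. C6 is the one saturated ring carbon. It bears a hydrogen and the boryl group, whose boron B4 carries two methyl groups.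

What sits at the other ring atoms? C6 has two ring neighbours, C2 and C3. C2 has no hydrogen and bears a phenyl ring with a fluorine in the meta position. C3, C9 and C5 bear one hydrogen each.

Which neighbour takes the boron? As drawn, it is C3, the neighbour with a hydrogen. The carbon that bears the fluorophenyl ring takes no bond to boron.

What becomes of the ring bonds? In the same step, C6-C2 rises to a double bond and C9-C5 rises to a double bond, while C3-C9 drops to a single bond and C5-C2 drops to a single bond. No bond of the five-membered ring forms or breaks.

What is new in the product `C[B:4](C)[C@@H:3]1[CH:9]=[CH:5][C:2](c2cccc(F)c2)=[CH:6]1`? C3 is now the saturated ring carbon, bearing its hydrogen and the boryl group with both methyl groups. C6 now bears a hydrogen alone and stands in the ring between C3 and C2, and C2 keeps the fluorophenyl ring.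

Gas phase, electronic energies, barriers from the reactant at its lowest located minimum; the geometries come from B3LYP-D3(BJ)/def2-SVP.

From B3LYP-D3(BJ)/def2-SVP to B3LYP-D3(BJ)/def2-TZVP this step's barrier goes from 5.0 kcal/mol to 5.6 kcal/mol: by +0.6 kcal/mol.

For that change the class's median is +0.7 kcal/mol over 44 steps computed alike; eight of ten lie between +0.3 kcal/mol and +0.8 kcal/mol; this step lies inside that span.

A next step of this class computed alike: its barrier at B3LYP-D3(BJ)/def2-SVP plus the class's median, give or take 0.4 kcal/mol, is what to expect at B3LYP-D3(BJ)/def2-TZVP: it held in eight of ten or more of these steps.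

For this step too the sum came within the allowance: 5.7 kcal/mol, 0.1 kcal/mol from its barrier at B3LYP-D3(BJ)/def2-TZVP; without the median added the miss is 0.6 kcal/mol; this step is one of the 44 steps counted.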